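Bonds to track in `C[C:7]1=[C:5](c2ccc(C(F)(F)F)cc2)[CH2:1][S:6](=O)(=O)[CH2:4]1>>C[C:7]([C:5](c1ccc(C(F)(F)F)cc1)=[CH2:1])=[CH2:4].O=[S:6]=O`: C1-S6 and C4-S6 break. As drawn, from left to right, this step is a cheletropic loss of sulfur dioxide from a 3-sulfolene to a diene.

On the reactant side stands one molecule, `C[C:7]1=[C:5](c2ccc(C(F)(F)F)cc2)[CH2:1][S:6](=O)(=O)[CH2:4]1`, a five-membered ring of four carbons and one sulfur with one carbon-carbon double bond in it. S6 is that sulfur and carries two oxygens, each drawn with a double bond; its ring partners are C1 and C4, both methylene carbons. C1 is bonded to C5, C4 is bonded to C7, and the ring double bond joins C5 and C7. C5 carries a phenyl ring with a trifluoromethyl group para to the point of attachment. C7 carries a methyl group.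

The product side has two molecules. `O=[S:6]=O` is sulfur dioxide: S6 with its two oxygens, bonded to neither C1 nor C4. `[CH2:4]=[C:7](C)[C:5](=[CH2:1])c1ccc(C(F)(F)F)cc1` is the diene, a chain of four carbons running C1, C5, C7, C4. C1-C5 rises to a double bond. C7-C4 rises to a double bond. C5-C7 drops to a single bond. C1 and C4 are the methylene ends of that chain. No pair of atoms apart in the reactant ends up bonded: each carbon-carbon link of the diene already stands in the ring.

One set of geometries, optimised at B3LYP-D3(BJ)/def2-SVP, serves both levels; the energies are electronic, in the gas phase; reaction energies are differences between the separate, relaxed molecules of the two sides. At B3LYP-D3(BJ)/def2-SVP this step's reaction energy is 9.8 kcal/mol; at ωB97M-V/def2-TZVP it is 18.9 kcal/mol; that is a shift of +9.1 kcal/mol. Within the class, over 493 counted steps, the shift has its median at +8.8 kcal/mol; +7.6 kcal/mol to +10.1 kcal/mol holds eight of ten; this step is among those counted and lies inside that span. For a further step in this class, its reaction energy at B3LYP-D3(BJ)/def2-SVP plus 8.8 kcal/mol stands for the one at ωB97M-V/def2-TZVP, allowing 1.3 kcal/mol (how far the span above reaches from its median); the margin tells how well the one level can stand in for the other in this class, not how accurate either is. Worked on this step, 9.8 kcal/mol plus 8.8 kcal/mol makes 18.6 kcal/mol; at ωB97M-V/def2-TZVP the calculation gives 18.9 kcal/mol, a gap of 0.3 kcal/mol, inside the margin.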